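`C[C:3]1=[CH:6][CH:2]=[CH:5]C1.O=[N+]([O-])[CH:1]=[CH2:8]`

Look at the ring of atoms in which the bonds change: C3, C6, C2 and C5 of the diene `CC1=CC=CC1`, and C8 and C1 of its partner `C=C[N+](=O)[O-]`. At the saddle point these reacting atoms form a ring of six, and the approach is endo. Here is the whole step with its labels: `C[C:3]1=[CH:6][CH:2]=[CH:5]C1.O=[N+]([O-])[CH:1]=[CH2:8]>>C[C@@:3]12C[C@@H:5]([CH:2]=[CH:6]1)[CH2:8][C@H:1]2[N+](=O)[O-]`.

What can you read off the drawing? C3 carries the methyl group, and C1 carries the nitro group. Two bonds form: C3-C1 is a new bond, and C5-C8 is a new bond. Inside the diene, C3-C6 drops to a single bond, and C2-C5 drops to a single bond. Between them, C6-C2 rises to a double bond. In the nitro partner, C1-C8 drops to a single bond. The product `C[C@@]12C=C[C@@H](C[C@H]1[N+](=O)[O-])C2` therefore holds the methyl-bearing carbon and the nitro-bearing carbon side by side.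

Now you need an energy, and an energy needs a convention. Write this down: what follows is electronic energy at B3LYP-D3(BJ)/def2-SVP in the gas phase wherever nothing else is named, with each barrier counted from the separated molecules.

How high is the saddle point at the level where its geometry was found? The optimised structures yield a 1.6 kcal/mol barrier in electronic energy above the separated molecules at B3LYP-D3(BJ)/def2-SVP in the gas phase. And what does the step give back? Between the two sides the computation puts a reaction energy of -32.3 kcal/mol in electronic energy between the separate, relaxed molecules of the two sides at B3LYP-D3(BJ)/def2-SVP in the gas phase.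

What do the other levels say, each taken as a single point on these same optimised structures? Begin with the one that shares part of its name with the geometry's own level. There you find an 11.3 kcal/mol barrier in electronic energy above the separated molecules at B3LYP/6-31G(d)//B3LYP-D3(BJ)/def2-SVP in the gas phase. Against our starting number, going from B3LYP-D3(BJ)/def2-SVP to B3LYP/6-31G(d)//B3LYP-D3(BJ)/def2-SVP, in electronic energy in the gas phase, raises the barrier, counted from the separated molecules, by 9.7 kcal/mol. Its reaction energy comes with it: a reaction energy of -23.0 kcal/mol in electronic energy between the separate, relaxed molecules of the two sides at B3LYP/6-31G(d)//B3LYP-D3(BJ)/def2-SVP in the gas phase.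

Next in line is a level with a different name in front. Here the single points return a 3.0 kcal/mol barrier in electronic energy above the separated molecules at PBE0-D3(BJ)/def2-TZVP//B3LYP-D3(BJ)/def2-SVP in the gas phase, and going from B3LYP-D3(BJ)/def2-SVP to PBE0-D3(BJ)/def2-TZVP//B3LYP-D3(BJ)/def2-SVP, in electronic energy in the gas phase, raises the barrier, counted from the separated molecules, by 1.4 kcal/mol.

Then come two levels that share their first name and differ in the second. For one of them the result is a 4.6 kcal/mol barrier in electronic energy above the separated molecules at M06-2X/6-311+G(d,p)//B3LYP-D3(BJ)/def2-SVP in the gas phase. As for the shift, going from B3LYP-D3(BJ)/def2-SVP to M06-2X/6-311+G(d,p)//B3LYP-D3(BJ)/def2-SVP, in electronic energy in the gas phase, raises the barrier, counted from the separated molecules, by 3.0 kcal/mol. For the other, you get a 7.4 kcal/mol barrier in electronic energy above the separated molecules at M06-2X/def2-TZVP//B3LYP-D3(BJ)/def2-SVP in the gas phase. Set beside the geometry's own level, going from B3LYP-D3(BJ)/def2-SVP to M06-2X/def2-TZVP//B3LYP-D3(BJ)/def2-SVP, in electronic energy in the gas phase, raises the barrier, counted from the separated molecules, by 5.8 kcal/mol.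

One level is left. What does it make of the same saddle point? It comes out with a 7.4 kcal/mol barrier in electronic energy above the separated molecules at ωB97X-D/6-311+G(d,p)//B3LYP-D3(BJ)/def2-SVP in the gas phase, and going from B3LYP-D3(BJ)/def2-SVP to ωB97X-D/6-311+G(d,p)//B3LYP-D3(BJ)/def2-SVP, in electronic energy in the gas phase, raises the barrier, counted from the separated molecules, by 5.8 kcal/mol.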